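Notes to self on the ring closure of `[CH2:1]=[C:3](C)[N:7]=[C:9]=N`. The atoms that matter make a ring of four at the transition state: C1, C3, N7, C9. With labels the reactant is `C[C:3]([N:7]=[C:9]=N)=[CH2:1]` and the product is `[H]/N=[C:9]1\[N:7]=[C:3](C)[CH2:1]1`.

Reading the reactant as drawn: C1 is the terminal methylene carbon, double-bonded to C3. C3 carries a methyl group and is singly bonded to N7. N7 is double-bonded to C9, and C9 has a second double bond to the outer nitrogen, which carries a hydrogen. That outer nitrogen stays outside the ring and keeps its double bond to C9 in the product.

Reading the product as drawn: a four-membered ring, with the methyl group still on C3 and the imine nitrogen hanging off C9.

Bookkeeping of the bonds. C1-C9 forms; it is the only new bond, and nothing breaks outright. C3-C1 drops to a single bond. C3-N7 rises to a double bond. N7-C9 drops to a single bond. So the chain closes on itself and the double bonds shift by one position around the ring.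

Questions I want answered on the way along the path. How long is the new bond at the points I look at, and what is its bond order there? Where in the stretch of bond change does the transition state lie? Do the four changes happen in one go or in separate stages? How high is the top?

Conventions, so I don't have to look them up again: barriers are counted from the minimum at the reactant end of the path; unless something else is named they are given in electronic energy, in the gas phase, at B3LYP-D3(BJ)/def2-SVP. Also, the bond orders are of Wiberg's kind, in the IAO basis.

Start at the reactant end of the stretch, and look at the distance between the methylene carbon and the central carbon of the cumulated unit. There, 1% into the stretch of the path in which the bonds change, the electronic energy at B3LYP-D3(BJ)/def2-SVP in the gas phase stands at 25.3 kcal/mol above the minimum at the reactant end of the path; C1-C9 is 2.33 Å long (bond order 0.10).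

Next thing to check is the same pair of atoms at the top of the profile. In the calculation, 44% into that stretch the energy stands at 42.5 kcal/mol; C1-C9 is 2.04 Å long (bond order 0.46).

On the location of the saddle point, the transition state comes at 44% of the stretch of the path in which the bonds change, and judged by how far the bond changes have come, the transition state is central.

For the new bond itself, C1-C9 is half changed at 47% of the stretch of the path in which the bonds change.

As for the sequence of the four changes, along the path the bonds change in one stage.

Now the height. The path's own level yields a barrier in electronic energy above the minimum at the reactant end of the path at B3LYP-D3(BJ)/def2-SVP in the gas phase that comes to 42.5 kcal/mol. Single points on the same geometries give a barrier in electronic energy above the minimum at the reactant end of the path at ωB97M-V/def2-TZVP//B3LYP-D3(BJ)/def2-SVP in the gas phase that comes to 39.1 kcal/mol.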